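Notes to self. All four paths start from one pair of molecules, the five-membered ring `Br[c:2]1[cH:6][cH:1]o[cH:3]1` and the alkene `C[C:5](C=O)=[CH2:4]`. All four join the alkene to the ring carbons C1 and C3, the two that flank the oxygen, and in every product that oxygen bridges C1 and C3. On the ring, C2 carries the bromine and C6 is the carbon between C2 and C1. C4 is the methylene end of the alkene, and C5 carries the methyl and the aldehyde group. Two new carbon-carbon bonds form on each path. At each transition state the reacting atoms form a ring of six atoms, and the aldehyde's carbonyl group is s-cis to the reacting C4-C5 double bond. On every path C4-C5, C1-C6 and C2-C3 each drop to a single bond, and C6-C2 rises to a double bond.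

The fork is which alkene carbon meets which ring carbon. On the two meta paths C1-C4 and C3-C5 form, as in `Br[c:2]1[cH:6][cH:1]o[cH:3]1.C[C:5](C=O)=[CH2:4]>>C[C@:5]1(C=O)[C@@H:3]2O[C@@H:1]([CH:6]=[C:2]2Br)[CH2:4]1`. On the two para paths C1-C5 and C3-C4 form, as in `Br[c:2]1[cH:6][cH:1]o[cH:3]1.C[C:5](C=O)=[CH2:4]>>C[C@:5]1(C=O)[C@H:1]2O[C@H:3]([C:2](Br)=[CH:6]2)[CH2:4]1`. Each pair then splits by name into endo and exo, with the same bonds inside the pair: endo meta gives `C[C@@]1(C=O)C[C@@H]2C=C(Br)[C@H]1O2`, exo meta `C[C@]1(C=O)C[C@@H]2C=C(Br)[C@H]1O2`, exo para `C[C@@]1(C=O)C[C@@H]2O[C@H]1C=C2Br` and endo para `C[C@@]1(C=O)C[C@H]2O[C@@H]1C=C2Br`.

Open questions. How far has each new bond come at each transition state? What barrier does each path have? What separates endo from exo inside the para pair?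

A note on the yardstick: bond orders are Wiberg bond orders in the IAO basis, at B3LYP-D3(BJ)/def2-SVP. Take the meta pair now. C1-C4 stands at 59% of its change in bond order at the transition state of the endo meta path, and C3-C5 stands at 22% of its change in bond order. C1-C4 stands at 59% of its change in bond order at the transition state of the exo meta path, and C3-C5 stands at 25% of its change in bond order. Then the para pair. C1-C5 stands at 23% of its change in bond order at the transition state of the exo para path, and C3-C4 stands at 59% of its change in bond order. C1-C5 stands at 22% of its change in bond order at the transition state of the endo para path, and C3-C4 stands at 58% of its change in bond order.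

On to the energies, where the level is ωB97M-V/def2-TZVP//B3LYP-D3(BJ)/def2-SVP in the gas phase and the energies are given in electronic energy, unless something else is named; a barrier is counted from the separated molecules. For the meta pair the calculation comes to a 21.2 kcal/mol barrier in electronic energy above the separated molecules at ωB97M-V/def2-TZVP//B3LYP-D3(BJ)/def2-SVP in the gas phase on the endo meta path. Beside it stands a 21.4 kcal/mol barrier in electronic energy above the separated molecules at ωB97M-V/def2-TZVP//B3LYP-D3(BJ)/def2-SVP in the gas phase on the exo meta path. The para pair brings a 20.6 kcal/mol barrier in electronic energy above the separated molecules at ωB97M-V/def2-TZVP//B3LYP-D3(BJ)/def2-SVP in the gas phase on the exo para path. Its partner comes out at a 20.0 kcal/mol barrier in electronic energy above the separated molecules at ωB97M-V/def2-TZVP//B3LYP-D3(BJ)/def2-SVP in the gas phase on the endo para path.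

Now the para pair side by side: the barrier in electronic energy above the separated molecules at ωB97M-V/def2-TZVP//B3LYP-D3(BJ)/def2-SVP in the gas phase of the endo para path and that of the exo para path lie 0.6 kcal/mol apart, which counts as about the same. The endo para path and the exo para path lie too close to name a winner. Inside the meta pair, the barrier in electronic energy above the separated molecules at ωB97M-V/def2-TZVP//B3LYP-D3(BJ)/def2-SVP in the gas phase on the exo meta path, 21.4 kcal/mol, and that on the endo meta path, 21.2 kcal/mol, are about the same. Crossing the fork under the endo name, going from the endo para path to the endo meta path raises the barrier in electronic energy above the separated molecules at ωB97M-V/def2-TZVP//B3LYP-D3(BJ)/def2-SVP in the gas phase by 1.2 kcal/mol, from 20.0 kcal/mol to 21.2 kcal/mol. Crossing it with a change of name as well, going from the endo para path to the exo meta path raises the barrier in electronic energy above the separated molecules at ωB97M-V/def2-TZVP//B3LYP-D3(BJ)/def2-SVP in the gas phase by 1.4 kcal/mol, from 20.0 kcal/mol to 21.4 kcal/mol. Overall there is a range of 1.4 kcal/mol between the lowest and the highest value of the barrier in electronic energy above the separated molecules at ωB97M-V/def2-TZVP//B3LYP-D3(BJ)/def2-SVP in the gas phase in the series.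

Where do the saddle points stand along the path? The transition state is central in all four paths. Which new bond has come further on each path? C1-C4 is further along than C3-C5 at the transition state of the endo meta path, and at the transition state of the exo meta path, C1-C4 is further along than C3-C5. For the para pair, C3-C4 is further along than C1-C5 at the transition state of the exo para path, and at the transition state of the endo para path, C1-C5 is less advanced than C3-C4. The meta pair shows a synchronicity of 0.54 at the transition state of the endo meta path and a synchronicity of 0.60 at the transition state of the exo meta path. The para pair shows a synchronicity of 0.57 at the transition state of the exo para path and a synchronicity of 0.54 at the transition state of the endo para path.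

Last, the product side. In rising order of the reaction energy in electronic energy between the separate, relaxed molecules of the two sides at ωB97M-V/def2-TZVP//B3LYP-D3(BJ)/def2-SVP in the gas phase: the exo para path, -13.1 kcal/mol, and the exo meta path, -12.9 kcal/mol, and the endo meta path, -12.3 kcal/mol, and the endo para path, -12.2 kcal/mol, about the same.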